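In `C1C[C@H:1]([N:4]=[N+:6]=[N-:7])[CH:9]=[CH:5]C1>>C1C[CH:1]=[CH:9][C@H:5]([N:7]=[N+:6]=[N-:4])C1`, an azide group sits on C1, bonded through N4, and C1 also carries one hydrogen. Next to C1 stands C9, joined by a double bond to C5, and each of these two alkene carbons bears one hydrogen. Within the azide chain, N6 has the positive formal charge and the terminal N7 the negative one. The carbon ring has six members, three of them methylene groups. As drawn, from left to right, this step is a [3,3]-sigmatropic shift of an allylic azide (Winstein rearrangement). The two sides of this step are mirror images of one molecule, which a drawing without stereo marks does not show: the step is degenerate. Across the step, N7-C5 forms, N4-C1 breaks, C9-C5 drops to a single bond and C1-C9 rises to a double bond. The product carries the azide group on C5 through N7, with N4 as the terminal nitrogen bearing the negative formal charge, and C1 now has hydrogen as its one substituent. Gas phase, electronic energies, barriers from the reactant at its lowest located minimum; the geometries come from B3LYP-D3(BJ)/def2-SVP. The barrier of this step: 23.9 kcal/mol at B3LYP-D3(BJ)/def2-SVP; 26.6 kcal/mol at ωB97M-V/def2-TZVP; the move, +2.7 kcal/mol. The moves of 141 steps computed alike in its class have the median +2.3 kcal/mol; eight of ten moves range from +1.5 kcal/mol to +3.1 kcal/mol: this step lies inside that span. The barrier at ωB97M-V/def2-TZVP of a next step computed alike is estimated by its barrier at B3LYP-D3(BJ)/def2-SVP with the class's median added, give or take 0.8 kcal/mol: in eight of ten cases or more a counted step stayed within the allowance. Left as they are, this step's two barriers are 2.7 kcal/mol apart; after the median is added the sum, 26.2 kcal/mol, stands 0.4 kcal/mol away, within the allowance. This step does not belong to the 141 steps counted.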